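In `CCC[C:3](COC)=[O+:9][BH3-:5]>>CCC[C@H:3](COC)[O:9][BH2:5]`, the bond that has to be made is H5-C3 and the bond that has to be broken is B5-H5. As drawn, from left to right, this step is a hydride shift from boron to carbon in the Lewis adduct of a borane and a carbonyl compound.

The reactant, `[BH3-:5][O+:9]=[C:3](CCC)COC`, is the adduct of borane with an open-chain ketone. Its carbonyl carbon, C3, carries a propyl chain, a methoxymethyl group and a double bond to O9, and it has no hydrogen atom of its own. O9 bears a formal positive charge and a single bond to B5. B5 bears a formal negative charge and three hydrogen atoms: H5 and two unlabelled ones. The reacting atoms form a chain as drawn, running C3, O9, B5, H5, and H5 lies three bonds from C3 along it. The propyl chain and the methoxymethyl group stand outside the list of bonds that change, and the ether oxygen of that group has no drawn link to boron on either side of the reaction. The two unnamed hydrogen atoms stay on B5 throughout.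

The C3-O9 bond drops to a single bond. The product, `[BH2:5][O:9][C@H:3](CCC)COC`, is new in two respects. C3 now bears the former H5 beside O9, the propyl chain and the methoxymethyl group, and it is drawn as a stereocentre of one defined configuration. O9 now stands as a neutral oxygen between C3 and B5, and B5, also neutral, bears two hydrogen atoms.

Barriers from the reactant at its lowest located minimum, in electronic energy, in the gas phase, on geometries optimised at B3LYP-D3(BJ)/def2-SVP. This step's barrier is 14.9 kcal/mol at M06-2X/def2-TZVP and 15.0 kcal/mol at ωB97M-V/def2-TZVP: it moves by +0.1 kcal/mol. Its class, 120 steps computed alike, has a median of 0.0 kcal/mol for that change, with eight of ten from -0.3 kcal/mol to +0.4 kcal/mol: this step lies inside that span. Between M06-2X/def2-TZVP and ωB97M-V/def2-TZVP the class's median move is small, 0.0 kcal/mol: on a next step of this class computed alike it is the allowance that counts: 0.4 kcal/mol around the barrier at M06-2X/def2-TZVP with the median added, as in eight of ten or more of these steps. On this step itself 14.9 kcal/mol with the median added gives 14.9 kcal/mol, 0.1 kcal/mol from the 15.0 kcal/mol at ωB97M-V/def2-TZVP: within that allowance; without the median added the miss is 0.1 kcal/mol; this step is one of the 120 steps counted.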